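The groups on the reacting atoms can be read straight off `O[CH:8]=[CH2:3].[H]/N=[C:4](/C)[N:7](C)C>>[H]/N=[C:4](/C)[CH:8](O)[CH2:3][N:7](C)C`. C8 carries a hydroxyl group and is double-bonded to C3, a bare methylene end. In the other partner, C4 carries a methyl group and a nitrogen with one hydrogen on it, double-bonded to C4. C4 is also joined by a single bond to N7, which carries two methyl groups. So the change as drawn is easy to state. Two bonds must form, C4-C8 and N7-C3, and one must break, N7-C4. C8-C3 drops to a single bond. In the drawn product the dimethylamino group sits on C3, C8 still has its hydroxyl group, and C4 has kept its methyl group and its nitrogen with the hydrogen. Every methyl group stays where it is drawn. At the transition state the reacting atoms make a ring of four atoms: C4, C8, C3 and N7.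

What would a chemist make of this from the structures alone? The forecaster reasoned that a formally forbidden four-center exchange would cost a lot of energy even with help from the dimethylamino and hydroxyl groups. The forecaster mistook N7 for the most nucleophilic center present, which in an amidine like this one is the imine nitrogen. From that premise it reasoned that the only plausible first contact would be N7 reaching C3. The hydroxyl group on C8 should then help as C3 pyramidalizes. C4 was thought to turn electrophilic through its imine nitrogen and the weakening of its bond to N7. It should then close onto C8. The forecaster expected N7-C3 to change before N7-C4. The forecaster pictured one transition state on a path in two stages: N7 coming up to C3, then the closure of C4-C8 with the rupture of N7-C4. The forecaster concluded that the transition state should be central, since the bonds exchanged would be of comparable strength.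

Now to the path itself. For everything below, the level is B3LYP-D3(BJ)/def2-SVP in the gas phase and the energies are given in electronic energy, unless something else is named; a barrier is counted from the complex of the two partners. In the same way, the bond orders are of Wiberg's kind, in the IAO basis. Which distances are worth watching? The two bonds to be made and the one to be broken, all three on the ring of four atoms. Close to the start of the stretch, at 3% of the stretch of the path in which the bonds change the electronic energy at B3LYP-D3(BJ)/def2-SVP in the gas phase is 33.0 kcal/mol above the complex of the two partners, with C4-C8 at 2.43 Å (bond order 0.03), N7-C3 at 2.33 Å (0.03), N7-C4 at 1.42 Å (1.07).

Where on the path does the transition state lie? The transition state lies at 37% of the stretch of the path in which the bonds change. On its place, the blind forecast that the transition state would be central holds: judged by how far the bond changes have come, the transition state is central.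

How hard is the climb to it? The calculation gives a barrier of 67.4 kcal/mol in electronic energy above the complex of the two partners at B3LYP-D3(BJ)/def2-SVP in the gas phase. Right beside it stands a barrier of 67.6 kcal/mol in electronic energy above the complex of the two partners at ωB97M-V/def2-TZVP//B3LYP-D3(BJ)/def2-SVP in the gas phase. The blind forecast of 42.0 kcal/mol for the barrier in electronic energy above the complex of the two partners at B3LYP-D3(BJ)/def2-SVP in the gas phase came out 25.4 kcal/mol too low.

Do the bonds change together or one after the other? Take the new carbon-carbon bond and the bond that breaks. C4-C8 is half changed at 39% of the stretch of the path in which the bonds change, and N7-C4 is half changed at 60% of that stretch. Along the path C4-C8 changes before N7-C4. As to the two bonds on N7, the blind forecast that N7-C3 would change before N7-C4 along the path stays open: the calculation does not settle it. The forecast that the path would run in two stages does not hold: the path runs in one stage.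

The same three bonds deserve one more look, close to the far side of the stretch. There, at 99% of the stretch of the path in which the bonds change the electronic energy at B3LYP-D3(BJ)/def2-SVP in the gas phase is 15.9 kcal/mol above the complex of the two partners, with C4-C8 at 1.55 Å (bond order 0.94), N7-C3 at 1.46 Å (0.99), N7-C4 at 2.21 Å (0.11). At 99% of that stretch the path is not yet at its end: the energy there lies 17.0 kcal/mol above the minimum at the product end of the path. Overall the step has a reaction energy of -1.1 kcal/mol in electronic energy between the minima at the two ends of the path at B3LYP-D3(BJ)/def2-SVP in the gas phase.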